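`N#C[C:3]1=[C:8](c2ccc(C(F)(F)F)cc2)[C@@H:2]2O[C@H:1]1[CH:5]=[CH:7]2`

Two bonds have to break, C2-C7 and C1-C5, and none has to form, in `N#C[C:3]1=[C:8](c2ccc(C(F)(F)F)cc2)[C@@H:2]2O[C@H:1]1[CH:5]=[CH:7]2>>N#C[c:3]1[c:8](-c2ccc(C(F)(F)F)cc2)[cH:2]o[cH:1]1.[CH:7]#[CH:5]`. As drawn, from left to right, this step is a retro-Diels-Alder loss of an alkyne from a 7-oxanorbornadiene to a furan. I read the left side atom by atom. C1 and C2 both carry the ring oxygen. C3 carries the cyano group. C8 carries the aryl ring with the trifluoromethyl group. C3 and C8 share a double bond, and so do C5 and C7. With C2-C7 and C1-C5 gone, C5 and C7 leave as the alkyne.

The rest is a reshuffle. I write the furan with localised double bonds. C2-C8 rises to a double bond. C3-C1 rises to a double bond. C8-C3 drops to a single bond. C5-C7 ends up drawn as a triple bond. The five-membered ring with the oxygen stays whole and becomes the furan, with the cyano group and the aryl ring on neighbouring carbons.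

So what am I after? How high is the saddle point between these two ends? When someone says "the barrier", which number is meant? One saddle point can carry several numbers, all correct. How far apart do they lie when only the level changes? What does a change of medium do? Where does the path end?

I fix one reference to begin with. What follows is electronic energy at ωB97M-V/def2-TZVP on geometries from B3LYP-D3(BJ)/def2-SVP in the gas phase wherever nothing else is named, with each barrier counted from the reactant at its lowest located minimum. For this saddle point, the calculation finds a 43.0 kcal/mol barrier in electronic energy above the reactant at its lowest located minimum at ωB97M-V/def2-TZVP//B3LYP-D3(BJ)/def2-SVP in the gas phase.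

Now I keep the geometries and change the level. What does each level give? The barrier in electronic energy above the reactant at its lowest located minimum in the gas phase, always with the saddle point and the minima on both sides as optimised at B3LYP-D3(BJ)/def2-SVP, comes to 39.4 kcal/mol at B3LYP-D3(BJ)/def2-SVP, 40.0 kcal/mol at M06-2X/6-311+G(d,p), 45.0 kcal/mol at PBE0-D3(BJ)/def2-SVP, 45.4 kcal/mol at ωB97X-D/def2-SVP and 43.0 kcal/mol at ωB97M-V/def2-TZVP.

I take the comparisons one at a time, all with the geometry's own level as the reference. Set against B3LYP-D3(BJ)/def2-SVP, M06-2X/6-311+G(d,p)//B3LYP-D3(BJ)/def2-SVP moves the barrier, counted from the reactant at its lowest located minimum, by 0.6 kcal/mol, which counts as about the same, both in electronic energy in the gas phase. On to the second comparison. Set against B3LYP-D3(BJ)/def2-SVP, PBE0-D3(BJ)/def2-SVP//B3LYP-D3(BJ)/def2-SVP raises the barrier, counted from the reactant at its lowest located minimum, by 5.6 kcal/mol, both in electronic energy in the gas phase. Now the third. Set against B3LYP-D3(BJ)/def2-SVP, ωB97X-D/def2-SVP//B3LYP-D3(BJ)/def2-SVP raises the barrier, counted from the reactant at its lowest located minimum, by 6.0 kcal/mol, both in electronic energy in the gas phase.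

The medium comes last. There are two solvents here, each with two continuum models. I start with the first solvent and its first model. Going from the gas phase to a conductor-like polarizable continuum model of acetonitrile at B3LYP-D3(BJ)/def2-SVP, in electronic energy, moves the barrier, counted from the reactant at its lowest located minimum, by 0.2 kcal/mol, which counts as about the same. Now the second model for that solvent. Going from the gas phase to the SMD (solvation model based on density) continuum model of acetonitrile at B3LYP-D3(BJ)/def2-SVP, in electronic energy, raises the barrier, counted from the reactant at its lowest located minimum, by 1.1 kcal/mol. I turn to the other solvent. Going from the gas phase to a conductor-like polarizable continuum model of toluene at B3LYP-D3(BJ)/def2-SVP, in electronic energy, moves the barrier, counted from the reactant at its lowest located minimum, by 0.1 kcal/mol, which counts as about the same. One model remains. Going from the gas phase to the SMD (solvation model based on density) continuum model of toluene at B3LYP-D3(BJ)/def2-SVP, in electronic energy, raises the barrier, counted from the reactant at its lowest located minimum, by 1.6 kcal/mol.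

That leaves the far end of the path, with the furan and the alkyne apart.

The step ends with a 13.0 kcal/mol reaction energy in electronic energy between the minima at the two ends of the path at B3LYP-D3(BJ)/def2-SVP in the gas phase.

The path closes on a 14.9 kcal/mol reaction energy in electronic energy between the minima at the two ends of the path at ωB97M-V/def2-TZVP//B3LYP-D3(BJ)/def2-SVP in the gas phase.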